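`[H]/N=[C:6]1/C[C:5]1(C)[NH:2]C.[NH:3]=[CH2:4]`

Notes for later, starting with what sits where: C5 carries a methyl group and the amine nitrogen N2, and its ring neighbour C6 carries a double-bonded imine nitrogen with one hydrogen. The reaction as drawn: `[H]/N=[C:6]1/C[C:5]1(C)[NH:2]C.[NH:3]=[CH2:4]>>[H]/N=[C:6](/C/[C:5](C)=[N:2]/C)[CH2:4][NH2:3]`. A carbon-carbon bond forms, a hydrogen-nitrogen bond forms, a carbon-carbon bond breaks, a hydrogen-nitrogen bond breaks, a carbon-nitrogen single bond becomes a double bond and a carbon-nitrogen double bond becomes a single bond: this pattern the step shares with the other members of its class, steps that start from two molecules, all from a public data set, all recomputed at one level. Of a structure only the changing bonds, and which of them have an atom in common, decide on membership; 10 non-hydrogen atoms is the largest member's size. In `[H]/N=[C:6]1/C[C:5]1(C)[NH:2]C` the three-membered ring consists of C5, C6 and an unlabelled methylene carbon, and N2 bears a methyl group and H2. The partner `[NH:3]=[CH2:4]` is a plain imine: C4 is a methylene end, double-bonded to N3, and N3 bears one hydrogen. Now the changes, atom by atom. C4-C6 forms, joining the two molecules. C6-C5 breaks, which opens the three-membered ring. H2 changes its partner: N2-H2 breaks and N3-H2 forms. C5-N2 rises to a double bond, and C4-N3 drops to a single bond. At the saddle point the reacting atoms form a ring of six atoms: C4, C6, C5, N2, H2 and N3. The product `[H]/N=[C:6](\[CH2:4][NH2:3])C/[C:5](C)=[N:2]/C` is an open chain: N3 now bears two hydrogens, C4 stands between N3 and C6, and N2 bears its methyl group alone beside the double bond to C5. The two barriers are taken from the separated molecules; one level serves throughout, B3LYP-D3(BJ)/def2-SVP in the gas phase, for geometries and harmonic frequencies too; in this class two molecules meet at the saddle point. Zero-point energy is what a molecule's vibrations keep at absolute zero; a barrier takes in its change from starting point to saddle point. In electronic energy the barrier is 20.4 kcal/mol, with zero-point energy 21.4 kcal/mol: this step's correction comes to +1.0 kcal/mol. Four in five of 91 counted steps of the class show a correction from -3.0 kcal/mol to -0.1 kcal/mol, median -1.6 kcal/mol; this step's correction lies over that range. With 1.6 kcal/mol taken off, the electronic barrier met the barrier with zero-point energy within 1.5 kcal/mol in at least four of five counted steps; the same serves for a further step of the class. 20.4 kcal/mol less 1.6 kcal/mol leaves 18.8 kcal/mol; computed: 21.4 kcal/mol; the gap, 2.6 kcal/mol, lies outside the margin.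

How often such an estimate holds was counted on some computed cases of the class; for further cases it may hold less often.

On the same geometries the more reliable ωB97M-V/def2-TZVP gives this step an electronic barrier of 30.7 kcal/mol.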